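Start with what the drawing shows. In `[H]/N=[CH:8]/[O:2][NH:1]C` the carbon C8 carries one hydrogen, a double bond to an imine nitrogen that bears its own hydrogen, and a single bond to the oxygen O2. That oxygen is joined in turn to N1, and N1 holds a methyl group and one hydrogen. C8, O2 and N1 therefore stand in a row, with the oxygen in the middle.

The product, `[H]/N=[CH:8]/[N@@H+:1](C)[O-:2]`, keeps the imine end as it was. The change lies at the other side of C8. The bond N1-C8 forms, and the bond C8-O2 breaks. The link between N1 and O2 is drawn in both structures, so the imine carbon moves from one end of that link to the other. In the product N1 has four partners, namely C8, the methyl group, its hydrogen and O2, and it is drawn with a positive charge. O2 is left with N1 as its only partner and is drawn with a negative charge. A neutral molecule without formal charges turns into one with two formal charges on neighbouring atoms.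

For somebody who wants to use such a step, two questions come up. How high is the barrier, and what does the product cost against the starting material? A third question belongs to any computed barrier: how does the number look when other methods are applied to the same set of structures?

A word on conventions comes before any energy: what follows is electronic energy at B3LYP-D3(BJ)/def2-SVP in the gas phase wherever nothing else is named, with each barrier counted from the minimum at the reactant end of the path. For the reaction, the calculation finds a 27.3 kcal/mol reaction energy in electronic energy between the minima at the two ends of the path at B3LYP-D3(BJ)/def2-SVP in the gas phase. For the climb to the saddle point, keeping the structures of the saddle point and of the minima on both sides as B3LYP-D3(BJ)/def2-SVP gave them, the barrier in electronic energy above the minimum at the reactant end of the path in the gas phase is 43.8 kcal/mol at B3LYP-D3(BJ)/def2-SVP, 44.6 kcal/mol at B3LYP/def2-SVP, 41.5 kcal/mol at M06-2X/def2-TZVP and 42.5 kcal/mol at ωB97M-V/def2-TZVP.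

Now the methods one by one, beginning with the dispersion term: at B3LYP-D3(BJ)/def2-SVP, in electronic energy, the D3(BJ) dispersion term moves the barrier, counted from the minimum at the reactant end of the path, by 0.8 kcal/mol, which counts as about the same. Next comes a different method with a different basis set: set against B3LYP-D3(BJ)/def2-SVP, M06-2X/def2-TZVP//B3LYP-D3(BJ)/def2-SVP lowers the barrier, counted from the minimum at the reactant end of the path, by 2.3 kcal/mol, both in electronic energy in the gas phase. Its value for the reaction is a 23.8 kcal/mol reaction energy in electronic energy between the minima at the two ends of the path at M06-2X/def2-TZVP//B3LYP-D3(BJ)/def2-SVP in the gas phase. For the remaining method, set against B3LYP-D3(BJ)/def2-SVP, ωB97M-V/def2-TZVP//B3LYP-D3(BJ)/def2-SVP lowers the barrier, counted from the minimum at the reactant end of the path, by 1.4 kcal/mol, both in electronic energy in the gas phase. The product's cost there appears as a 24.4 kcal/mol reaction energy in electronic energy between the minima at the two ends of the path at ωB97M-V/def2-TZVP//B3LYP-D3(BJ)/def2-SVP in the gas phase.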